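`CC[C@H:3]([CH:9]=[CH2:8])[N+:4](C)(C)[O-:5]`

Look first at what hangs on the reacting atoms. C3 carries a hydrogen, an ethyl group, a vinyl group and the nitrogen N4. The vinyl group is C9 double-bonded to the end methylene C8. N4 carries two methyl groups and O5, with a formal plus charge on N4 and a formal minus charge on O5. The reaction as drawn is `CC[C@H:3]([CH:9]=[CH2:8])[N+:4](C)(C)[O-:5]>>CC/[CH:3]=[CH:9]/[CH2:8][O:5][N:4](C)C`. As drawn, from left to right, this step is a [2,3]-Meisenheimer rearrangement of an allylic amine oxide.

Compare the two sides and the bookkeeping is plain. C8-O5 forms and C3-N4 breaks. C8-C9 drops to a single bond, and C9-C3 rises to a double bond. O5 stays bonded to N4, the stereocentre at C3 is gone, and the new double bond is drawn trans.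

How high is the climb between these two structures? And when somebody quotes "the barrier" of this step, which number do they mean? Unless something else is named, barriers are counted from the reactant at its lowest located minimum and given in electronic energy, in the gas phase, at ωB97M-V/def2-TZVP//B3LYP-D3(BJ)/def2-SVP. On that footing the step has a barrier that comes to 21.1 kcal/mol in electronic energy above the reactant at its lowest located minimum at ωB97M-V/def2-TZVP//B3LYP-D3(BJ)/def2-SVP in the gas phase.

That is the bare figure, and the corrections come one at a time. Zero-point energy is the next term, and the calculation has a barrier that comes to 19.8 kcal/mol in electronic energy with zero-point energy above the reactant at its lowest located minimum at ωB97M-V/def2-TZVP//B3LYP-D3(BJ)/def2-SVP in the gas phase. Enthalpy comes next, with a barrier that comes to 19.7 kcal/mol in enthalpy above the reactant at its lowest located minimum at ωB97M-V/def2-TZVP//B3LYP-D3(BJ)/def2-SVP in the gas phase.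

The free energy of activation is the difference in free energy between the saddle point and the starting minimum, the quantity a rate constant depends on. The harmonic treatment yields a barrier that comes to 20.1 kcal/mol in free energy (harmonic, 1 atm) above the reactant at its lowest located minimum at ωB97M-V/def2-TZVP//B3LYP-D3(BJ)/def2-SVP in the gas phase. Handling the low modes after Grimme yields a barrier that comes to 19.9 kcal/mol in free energy (low modes after Grimme, 1 atm) above the reactant at its lowest located minimum at ωB97M-V/def2-TZVP//B3LYP-D3(BJ)/def2-SVP in the gas phase. Then comes the standard state, where the harmonic treatment has a barrier that comes to 20.1 kcal/mol in free energy (harmonic, 1 M) above the reactant at its lowest located minimum at ωB97M-V/def2-TZVP//B3LYP-D3(BJ)/def2-SVP in the gas phase. The Grimme treatment on that standard state has a barrier that comes to 19.9 kcal/mol in free energy (low modes after Grimme, 1 M) above the reactant at its lowest located minimum at ωB97M-V/def2-TZVP//B3LYP-D3(BJ)/def2-SVP in the gas phase.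

The same walk can be taken at the level of the geometries. Starting with the zero-point term, at B3LYP-D3(BJ)/def2-SVP in the gas phase, electronic energy with zero-point energy in place of electronic energy lowers the barrier, counted from the reactant at its lowest located minimum, by 1.3 kcal/mol. Moving on, at B3LYP-D3(BJ)/def2-SVP in the gas phase, enthalpy in place of electronic energy lowers the barrier, counted from the reactant at its lowest located minimum, by 1.4 kcal/mol. For the free energy, at B3LYP-D3(BJ)/def2-SVP in the gas phase, free energy (low modes after Grimme, 1 atm) in place of electronic energy lowers the barrier, counted from the reactant at its lowest located minimum, by 1.2 kcal/mol. On the molar standard state, at B3LYP-D3(BJ)/def2-SVP in the gas phase, free energy (low modes after Grimme, 1 M) in place of electronic energy lowers the barrier, counted from the reactant at its lowest located minimum, by 1.2 kcal/mol.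

Now keep the geometries and change the method. The barrier in electronic energy above the reactant at its lowest located minimum in the gas phase, always with the saddle point and the minima on both sides as optimised at B3LYP-D3(BJ)/def2-SVP, comes to 10.6 kcal/mol at B3LYP-D3(BJ)/def2-SVP, 22.1 kcal/mol at M06-2X/6-311+G(d,p), 22.5 kcal/mol at M06-2X/def2-TZVP and 21.1 kcal/mol at ωB97M-V/def2-TZVP. Each method can also be set against the one that made the geometries. With B3LYP-D3(BJ)/def2-SVP as the reference, M06-2X/6-311+G(d,p)//B3LYP-D3(BJ)/def2-SVP gives a barrier, counted from the reactant at its lowest located minimum, that is 11.5 kcal/mol higher, in electronic energy in the gas phase. Next in line, with B3LYP-D3(BJ)/def2-SVP as the reference, M06-2X/def2-TZVP//B3LYP-D3(BJ)/def2-SVP gives a barrier, counted from the reactant at its lowest located minimum, that is 11.9 kcal/mol higher, in electronic energy in the gas phase.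

That leaves the far side of the saddle point, the trans product with its new bond to oxygen. The step ends with a -20.2 kcal/mol reaction energy in electronic energy between the minima at the two ends of the path at B3LYP-D3(BJ)/def2-SVP in the gas phase. The path closes with a -16.1 kcal/mol reaction energy in electronic energy between the minima at the two ends of the path at ωB97M-V/def2-TZVP//B3LYP-D3(BJ)/def2-SVP in the gas phase.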